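`C[Si](C)(C)[CH:9]=[N+:6]=[N-:8].CS[CH:4]=[CH2:7]`

Two bonds have to be made: C9-C4 forms between the carbon that carries the trimethylsilyl group and the carbon that carries the methylthio group, and N8-C7 forms between the terminal nitrogen and the methylene end of the alkene. No bond has to be broken outright. In the drawn structures C9-N6 drops to a single bond, and C4-C7 drops to a single bond as well. The reactants are `C[Si](C)(C)[CH:9]=[N+:6]=[N-:8]`, in which C9, N6 and N8 stand in a row with a formal positive charge on N6 and a formal negative charge on N8, and `CS[CH:4]=[CH2:7]`. The product is `CS[C@@H:4]1[C@H:9]([Si](C)(C)C)[N:6]=[N:8][CH2:7]1`, a ring in which C4 and C9 are neighbours and each holds one substituent. At the saddle point the reacting atoms C9, N6, N8, C7 and C4 form a ring of five atoms.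

The structures leave the energies open. How high is the barrier of this step, and how does the number depend on the level at which it is evaluated? A convention comes before any number: the level is B3LYP-D3(BJ)/def2-SVP in the gas phase and the energies are given in electronic energy, unless something else is named; a barrier is counted from the separated molecules. The saddle point and the minima on both sides were optimised at that level, and every other level enters as a single point on those geometries. For the geometry's own level the calculation finds a 13.9 kcal/mol barrier in electronic energy above the separated molecules at B3LYP-D3(BJ)/def2-SVP in the gas phase. The other four levels are taken one after another. With the same functional and the other basis set there is an 18.0 kcal/mol barrier in electronic energy above the separated molecules at B3LYP-D3(BJ)/def2-TZVP//B3LYP-D3(BJ)/def2-SVP in the gas phase. The next level in the series yields a 17.5 kcal/mol barrier in electronic energy above the separated molecules at M06-2X/def2-SVP//B3LYP-D3(BJ)/def2-SVP in the gas phase. The remaining pair of levels supplies a 13.0 kcal/mol barrier in electronic energy above the separated molecules at PBE0-D3(BJ)/def2-SVP//B3LYP-D3(BJ)/def2-SVP in the gas phase and a 16.5 kcal/mol barrier in electronic energy above the separated molecules at PBE0-D3(BJ)/def2-TZVP//B3LYP-D3(BJ)/def2-SVP in the gas phase.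

What does the step release on the way to the ring? The optimised minima give a -27.7 kcal/mol reaction energy in electronic energy between the separate, relaxed molecules of the two sides at B3LYP-D3(BJ)/def2-SVP in the gas phase. The single points, in the same order of levels, begin with a -21.4 kcal/mol reaction energy in electronic energy between the separate, relaxed molecules of the two sides at B3LYP-D3(BJ)/def2-TZVP//B3LYP-D3(BJ)/def2-SVP in the gas phase. Then comes a -31.8 kcal/mol reaction energy in electronic energy between the separate, relaxed molecules of the two sides at M06-2X/def2-SVP//B3LYP-D3(BJ)/def2-SVP in the gas phase. The last two entries are a -35.5 kcal/mol reaction energy in electronic energy between the separate, relaxed molecules of the two sides at PBE0-D3(BJ)/def2-SVP//B3LYP-D3(BJ)/def2-SVP in the gas phase and a -30.9 kcal/mol reaction energy in electronic energy between the separate, relaxed molecules of the two sides at PBE0-D3(BJ)/def2-TZVP//B3LYP-D3(BJ)/def2-SVP in the gas phase.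

There remain the shifts of the barrier against the geometry's own level, in the same order. Going from B3LYP-D3(BJ)/def2-SVP to B3LYP-D3(BJ)/def2-TZVP//B3LYP-D3(BJ)/def2-SVP, in electronic energy in the gas phase, raises the barrier, counted from the separated molecules, by 4.1 kcal/mol. Going from B3LYP-D3(BJ)/def2-SVP to M06-2X/def2-SVP//B3LYP-D3(BJ)/def2-SVP, in electronic energy in the gas phase, raises the barrier, counted from the separated molecules, by 3.6 kcal/mol. Going from B3LYP-D3(BJ)/def2-SVP to PBE0-D3(BJ)/def2-SVP//B3LYP-D3(BJ)/def2-SVP, in electronic energy in the gas phase, moves the barrier, counted from the separated molecules, by 0.9 kcal/mol, which counts as about the same. Going from B3LYP-D3(BJ)/def2-SVP to PBE0-D3(BJ)/def2-TZVP//B3LYP-D3(BJ)/def2-SVP, in electronic energy in the gas phase, raises the barrier, counted from the separated molecules, by 2.6 kcal/mol.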